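Start from the drawing. In `[CH2:6]=[NH+:5][CH2-:3]` the reacting carbons C3 and C6 are bare methylene ends, with no substituent on either. N5 sits between them and carries one hydrogen and the formal positive charge, while the formal negative charge stands on C3. In `CC(=O)N(C)[CH:1]=[CH2:7]` C7 is also a bare methylene end. C1 carries one hydrogen and the amide nitrogen, which also bears a methyl group and an acetyl group. So the only substituent next to any reacting atom is that amide nitrogen on C1.

The whole change as drawn is `[CH2:6]=[NH+:5][CH2-:3].CC(=O)N(C)[CH:1]=[CH2:7]>>CC(=O)N(C)[C@H:1]1[CH2:3][NH:5][CH2:6][CH2:7]1`. C6-C7 forms and C3-C1 forms. C6-N5 drops to a single bond, and C7-C1 drops to a single bond. A ring of five atoms closes, running C1, C3, N5, C6, C7 and back to C1. The formal charges are gone in the product, N5 keeps its hydrogen, and C3, C6 and C7 are all ring methylene groups. C1 is now a stereocentre. Both paths make the same two bonds and differ in the approach, endo or exo. Path 1 goes through an endo transition state to `CC(=O)N(C)[C@@H]1CCNC1`, and path 2 goes through an exo transition state to `CC(=O)N(C)[C@H]1CCNC1`. These products are mirror images, and the hand drawn is arbitrary, since each path gives both.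

The forecaster reasoned that the bare methylene ends would leave the amide free to turn its carbonyl toward N5 on the endo approach. The forecaster thought that the carbonyl oxygen would then sit close to the hydrogen on N5, and that this attraction would be the main difference between the two approaches. The exo approach would forgo that contact. The forecaster expected that path 1 would have the lower barrier.

Unless something else is named, an energy here is an electronic energy at ωB97M-V/def2-TZVP on geometries from B3LYP-D3(BJ)/def2-SVP in the gas phase and a barrier is counted from the separated molecules. The blind forecast that path 1 would have the lower barrier does not hold: the barrier in electronic energy above the separated molecules at ωB97M-V/def2-TZVP//B3LYP-D3(BJ)/def2-SVP in the gas phase on path 2, 2.5 kcal/mol, and that on path 1, 2.9 kcal/mol, are about the same.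

Set side by side, the barrier in electronic energy above the separated molecules at ωB97M-V/def2-TZVP//B3LYP-D3(BJ)/def2-SVP in the gas phase of path 1 and that of path 2 lie 0.4 kcal/mol apart, which counts as about the same. Path 2 and path 1 lie too close to name a winner.

Now the saddle points, where the reacting atoms form a ring of five atoms on each path. A note for later: by bond order is meant the Wiberg bond order in the IAO basis, at B3LYP-D3(BJ)/def2-SVP. Path 1 has 2.44 Å for C6-C7 and 2.52 Å for C3-C1 at the transition state of path 1, and C6-C7 and C3-C1 are about equally far along at the transition state of path 1. Path 2 has 2.32 Å for C6-C7 and 2.54 Å for C3-C1 at the transition state of path 2.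

Across the two paths, the bond to compare is C6-C7: C6-C7 at the transition state of path 1, 2.44 Å, is longer than that bond at the transition state of path 2, 2.32 Å. Next, the balance between the two forming bonds: the synchronicity at the transition state of path 1, 0.95, is larger than that at the transition state of path 2, 0.89. The two paths are about the same in the C3-C1 distance and the mean share of their change in bond order that the two forming bonds have made, all at the transition state. As for position along the path, the transition state is early in both paths.

At the product end, the reaction energy in electronic energy between the separate, relaxed molecules of the two sides at ωB97M-V/def2-TZVP//B3LYP-D3(BJ)/def2-SVP in the gas phase on path 2, -68.6 kcal/mol, and that on path 1, -68.7 kcal/mol, are about the same. The small gap between them can only come from the conformers computed. One last pair of barriers: the barrier in electronic energy above the separated molecules at B3LYP-D3(BJ)/def2-SVP in the gas phase on path 2, -0.3 kcal/mol, and that on path 1, -0.1 kcal/mol, are about the same.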